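State where along the path of `[CH2:2]=[CH2:6].C[CH:7](O)[CH:8](N)O>>[CH3:6][CH3:2].C/[C:7](O)=[C:8](/N)O` the transition state lies, how high its barrier is, and how the changing bonds compare there.

On C7 sit a methyl group, a hydroxyl group and H7. On C8 sit an amino group, a hydroxyl group and H8, and C7 and C8 are bonded to each other. The second molecule, `[CH2:2]=[CH2:6]`, has two methylene ends, C2 and C6, joined by a double bond, each bearing two hydrogen atoms. Comparing the two sides of the arrow, H8 moves from C8 to C6, and H7 moves from C7 to C2. C6-H8 and C2-H7 are the new bonds; C8-H8 and C7-H7 break. C8-C7 rises to a double bond and C6-C2 drops to a single bond, which gives `[CH3:6][CH3:2]` and `C/[C:7](O)=[C:8](/N)O`. In the calculation the reacting atoms form a ring of six atoms at the transition state: C6, H8, C8, C7, H7 and C2.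

The drawing leaves several matters open. Where on the path does the transition state lie? How high is its barrier? Which of the changing bonds have come further there? Does the path run in one stage or in more?

By bond order is meant the Wiberg bond order in the IAO basis. Barriers are counted from the complex of the two partners; unless something else is named they are given in electronic energy, in the gas phase, at B3LYP-D3(BJ)/def2-SVP.

Look at the distances from H8 to C6 and from H7 to C2, and at the two carbon-hydrogen bonds on C8 and C7. 2% into the stretch of the path in which the bonds change, the electronic energy at B3LYP-D3(BJ)/def2-SVP in the gas phase stands at 17.5 kcal/mol above the complex of the two partners; C6-H8 is 1.96 Å long (bond order 0.05), C2-H7 is 1.90 Å long (0.06), C8-H8 is 1.09 Å long (0.88), C7-H7 is 1.10 Å long (0.87).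

Where, then, is the transition state? The transition state lies at 64% of the stretch of the path in which the bonds change, and judged by how far the bond changes have come, the transition state is central.

How high is the barrier? The climb comes out as a barrier of 45.0 kcal/mol in electronic energy above the complex of the two partners at B3LYP-D3(BJ)/def2-SVP in the gas phase. Next to that figure comes a barrier of 53.8 kcal/mol in electronic energy above the complex of the two partners at ωB97M-V/def2-TZVP//B3LYP-D3(BJ)/def2-SVP in the gas phase.

Look next at the same four bonds at that place on the path. 64% into the stretch of the path in which the bonds change, the electronic energy at B3LYP-D3(BJ)/def2-SVP in the gas phase stands at 45.0 kcal/mol above the complex of the two partners; C6-H8 is 1.50 Å long (bond order 0.37), C2-H7 is 1.29 Å long (0.57), C8-H8 is 1.27 Å long (0.57), C7-H7 is 1.47 Å long (0.36). At 64% of that stretch the path is not yet at its end: the energy there lies 56.8 kcal/mol above the minimum at the product end of the path. The calculation gives a reaction energy of -11.8 kcal/mol in electronic energy between the minima at the two ends of the path at B3LYP-D3(BJ)/def2-SVP in the gas phase.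

Which bonds have come further at the transition state? For the two new bonds, at the transition state, C6-H8 is less advanced than C2-H7. Setting a new bond beside a breaking bond, C2-H7 is further along than C8-H8 at the transition state. For the two breaking bonds, C7-H7 is further along than C8-H8 at the transition state.

At what point is each bond half changed? Of the new bonds, C6-H8 is half changed at 68% of the stretch of the path in which the bonds change, and C2-H7 is half changed at 61% of that stretch. Of the breaking bonds, C8-H8 is half changed at 68% of that stretch, and C7-H7 is half changed at 60% of that stretch.

How many stages does the path have? The path runs in one stage.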